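`FC(F)[CH2:7][OH:3].FC(F)(F)c1ccc(C[CH:1]=[O:6])cc1`

Start with the alcohol partner. C7 carries the hydroxyl oxygen O3, which bears H3, and C7 also bears H7. Right next to C7 sits a difluoromethyl group. On the other partner, C1 is an aldehyde carbon double-bonded to O6. A methylene links C1 to a benzene ring, and a trifluoromethyl group stands para on that ring.

The reaction as drawn is `FC(F)[CH2:7][OH:3].FC(F)(F)c1ccc(C[CH:1]=[O:6])cc1>>FC(F)[CH:7]=[O:3].FC(F)(F)c1ccc(C[CH2:1][OH:6])cc1`.

The step drawn here, read from left to right, is an uncatalysed transfer of two hydrogens from an alcohol to a carbonyl group.

Comparing the two sides, two bonds form and two break: H7-C7 and O3-H3 break, while H7-C1 and H3-O6 form. C7-O3 gains double-bond character, and C1-O6 drops to a single bond.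

The forecaster reasoned that H7 would travel as a hydride and H3 as a proton. It reasoned that the hydride would have to leave an unactivated carbon and reach an unactivated carbonyl. It argued that the cyclic arrangement of the atoms alone would have to carry the charge separation. The forecaster thought the fluorines near C7 would make H7 a poorer hydride and push the barrier up. It reasoned that the methylene would leave the trifluoromethyl group only a weak effect on C1.

For the balance of the step, the forecaster reasoned that two ordinary alcohol and aldehyde pairs would come out nearly even. It expected fluorines next to the new carbonyl at C7 to be a cost, so the step should run uphill.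

How high does this step stand? What follows is electronic energy at ωB97M-V/def2-TZVP on geometries from B3LYP-D3(BJ)/def2-SVP in the gas phase, with each barrier counted from the separated molecules, wherever nothing else is named. The calculation finds a barrier that comes to 30.4 kcal/mol above the separated molecules, in electronic energy at ωB97M-V/def2-TZVP//B3LYP-D3(BJ)/def2-SVP in the gas phase. The blind forecast of 44.0 kcal/mol for the barrier in electronic energy above the separated molecules at ωB97M-V/def2-TZVP//B3LYP-D3(BJ)/def2-SVP in the gas phase proved 13.6 kcal/mol too high.

What happens to that height as the bare number is dressed, term by term? Next comes a barrier that comes to 27.8 kcal/mol above the separated molecules, in electronic energy with zero-point energy at ωB97M-V/def2-TZVP//B3LYP-D3(BJ)/def2-SVP in the gas phase. After that stands a barrier that comes to 27.0 kcal/mol above the separated molecules, in enthalpy at ωB97M-V/def2-TZVP//B3LYP-D3(BJ)/def2-SVP in the gas phase.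

Now the free energy. The first entry is a barrier that comes to 41.7 kcal/mol above the separated molecules, in free energy (harmonic, 1 atm) at ωB97M-V/def2-TZVP//B3LYP-D3(BJ)/def2-SVP in the gas phase. A change in how the soft vibrations are handled leaves a barrier that comes to 42.4 kcal/mol above the separated molecules, in free energy (low modes after Grimme, 1 atm) at ωB97M-V/def2-TZVP//B3LYP-D3(BJ)/def2-SVP in the gas phase.

The standard state of a free energy for a dissolved species is the fixed concentration at which that free energy is quoted. Quoted that way, the step has a barrier that comes to 39.8 kcal/mol above the separated molecules, in free energy (harmonic, 1 M) at ωB97M-V/def2-TZVP//B3LYP-D3(BJ)/def2-SVP in the gas phase. The matching entry for the soft vibrations is a barrier that comes to 40.5 kcal/mol above the separated molecules, in free energy (low modes after Grimme, 1 M) at ωB97M-V/def2-TZVP//B3LYP-D3(BJ)/def2-SVP in the gas phase.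

Where does the step lead? The path ends with a reaction energy of 4.9 kcal/mol between the minima at the two ends of the path, in electronic energy at ωB97M-V/def2-TZVP//B3LYP-D3(BJ)/def2-SVP in the gas phase. The geometry method reports a reaction energy of 4.0 kcal/mol between the minima at the two ends of the path, in electronic energy at B3LYP-D3(BJ)/def2-SVP in the gas phase. The two sides show a reaction energy of 6.2 kcal/mol between the separate, relaxed molecules of the two sides, in electronic energy at ωB97M-V/def2-TZVP//B3LYP-D3(BJ)/def2-SVP in the gas phase. The blind forecast of 6.0 kcal/mol for the reaction energy in electronic energy between the separate, relaxed molecules of the two sides at ωB97M-V/def2-TZVP//B3LYP-D3(BJ)/def2-SVP in the gas phase proved 0.2 kcal/mol too low, which counts as a hit.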